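In `[N-:9]=[N+:6]=[O:3].c1ccc(C[C:8]#[CH:2])nc1>>c1ccc(C[c:8]2[n:9][n:6][o:3][cH:2]2)nc1` the bonds to be made are O3-C2 and N9-C8. As drawn, from left to right, this step is a 1,3-dipolar cycloaddition of nitrous oxide to an alkyne.

What are the two molecules on the left? Nitrous oxide is an open chain of three atoms: O3 is bonded to the central N6, and N6 to the terminal N9. The positive formal charge stands on N6 and the negative one on N9. The other molecule is a pyridine with a propargyl group on the ring carbon next to the ring nitrogen. Its triple bond joins C2, which carries a hydrogen, to C8, which carries the methylene group leading to the pyridine ring.

Which bonds are gone? None as drawn: no atom parts from its partner. C2-C8 is a triple bond on the left and a ring bond on the right. O3-N6 and N6-N9 are double bonds on the left and ring bonds on the right.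

What stands on the right? One molecule, with a five-membered ring of two carbons, two nitrogens and one oxygen, and with no formal charges. Its ring runs C8, N9, N6, O3, C2 and closes on C8.

The two levels differ in how the energy is computed, not in the structures: the geometries are those of B3LYP-D3(BJ)/def2-SVP; all energies are electronic energies in the gas phase; each reaction energy is taken between the separate, relaxed molecules of the two sides. This step's reaction energy reads -42.2 kcal/mol at M06-2X/def2-TZVP and -45.5 kcal/mol at ωB97M-V/def2-TZVP, a shift of -3.3 kcal/mol. Within the class, over 119 counted steps, shifts run from -3.9 kcal/mol to -3.0 kcal/mol in eight cases of ten, with a median of -3.3 kcal/mol; this step, one of those counted, lies inside that span. Given a further step of the class, the reaction energy at ωB97M-V/def2-TZVP is estimated as the one at M06-2X/def2-TZVP less 3.3 kcal/mol, give or take 0.6 kcal/mol, as far as that span reaches from the median; that margin is on the change of level alone. On this step -42.2 kcal/mol less 3.3 kcal/mol gives -45.5 kcal/mol, which is the value computed at ωB97M-V/def2-TZVP to the tenth; the rule aside, 3.3 kcal/mol separates the value at M06-2X/def2-TZVP from the value at ωB97M-V/def2-TZVP.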